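`N[CH:1](C[C:7](O)=[O:3])[OH:8]`

Student: If I swap the amino group on C1 for an ethynyl group, what does that do to the barrier of this hydrogen shuffle, and what does each transition state look like?

Let us read the structures before any number. The amino member is `N[CH:1](C[C:7](O)=[O:3])[OH:8]`, and the whole step is `N[CH:1](C[C:7](O)=[O:3])[OH:8]>>N[C:1](C[CH:7](O)[OH:3])=[O:8]`. The ethynyl member is `C#C[CH:1](C[C:7](O)=[O:3])[OH:8]`, giving `C#C[C:1](C[CH:7](O)[OH:3])=[O:8]`. C1 carries H1, the hydroxyl oxygen O8 with H8 on it, and the group that is varied. One methylene group separates C1 from the carboxyl carbon C7, which bears O3 as its carbonyl oxygen. Between reactant and product, C1-H1 breaks and C7-H1 forms, while O8-H8 breaks and O3-H8 forms. The reacting atoms make a ring of six at the saddle point. The varied group therefore sits directly on an atom whose bond to hydrogen is lost.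

From the structures alone, the forecaster reasoned that H1 leaves C1 with its electron pair, so that C1 should take on partly positive, carbonyl-like character. It reasoned that the nitrogen lone pair would feed this centre and that the emerging amide carbonyl would be welcomed. The ethynyl group, in the forecaster's view, would offer only weak help to a forming ketone. The forecaster expected the amino member to react over the lower barrier by a clear margin.

Now the energies, and a word on convention: energies are given in electronic energy at B3LYP-D3/TZVP in the gas phase, unless something else is named, and a barrier is counted from the reactant as the data set optimised it on its own. The energies are the RGD1 data set's own, at B3LYP-D3/TZVP; the set assigned each saddle point to its reaction with a trained classifier and reports no path followed from any of them at a DFT level; bond orders and charges are ours, at B3LYP-D3(BJ)/def2-SVP on the data set's geometries. On which member lies below: the blind forecast that the amino member would have the lower barrier holds: the barrier in electronic energy at B3LYP-D3/TZVP in the gas phase (above the reactant as the data set optimised it on its own) for the amino member, 58.3 kcal/mol, is lower than that for the ethynyl member, 70.4 kcal/mol. The calculation gives the difference directly: the barrier in electronic energy at B3LYP-D3/TZVP in the gas phase (above the reactant as the data set optimised it on its own) of the ethynyl member lies 12.1 kcal/mol above that of the amino member. On the size of the gap: the blind forecast of 6.0 kcal/mol for the gap by which the amino member would lie below the other, both barriers taken in electronic energy at B3LYP-D3/TZVP in the gas phase (above the reactant as the data set optimised it on its own), came out 6.1 kcal/mol too small.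

Next, the two saddle points. For what comes now, the bond orders are of Wiberg's kind, in the IAO basis and the charges are IAO charges, at B3LYP-D3(BJ)/def2-SVP on the data set's geometries. The varied group stands on C1. The bond to ask about is C1-H1: the share of its change in bond order that C1-H1 has made at the transition state of the ethynyl member, 52%, is smaller than that at the transition state of the amino member, 67%. Its counterpart at the carboxyl carbon comes next: the share of its change in bond order that C7-H1 has made at the transition state of the ethynyl member, 38%, is smaller than that at the transition state of the amino member, 49%. Then the proton on O8: the share of its change in bond order that O8-H8 has made at the transition state of the ethynyl member, 75%, is larger than that at the transition state of the amino member, 20%. At the receiving oxygen, the share of its change in bond order that O3-H8 has made at the transition state of the amino member, 18%, is smaller than that at the transition state of the ethynyl member, 74%. Within the amino member, at the transition state of the amino member, O8-H8 is less advanced than C1-H1, and at the transition state of the amino member, O3-H8 is less advanced than C7-H1. Within the ethynyl member, O8-H8 is further along than C1-H1 at the transition state of the ethynyl member, and at the transition state of the ethynyl member, O3-H8 is further along than C7-H1. As for position, the transition state of the amino member is early, and the transition state of the ethynyl member is central.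

Where each step comes out in energy is also part of the comparison: the reaction energy in electronic energy at B3LYP-D3/TZVP in the gas phase (between the molecules of the two sides, each as the data set optimised it on its own) for the ethynyl member, 13.5 kcal/mol, is higher than that for the amino member, -4.3 kcal/mol.

Now the charges on the ring atoms. On the carbon that bears the varied group, the charge on C1 at the transition state of the ethynyl member, 0.27 e, is more negative than that at the transition state of the amino member, 0.40 e. On the hydrogen that changes carbons, the charge on H1 at the transition state of the amino member, -0.12 e, is more negative than that at the transition state of the ethynyl member, -0.02 e. On the proton, the charge on H8 at the transition state of the amino member, 0.35 e, and that at the transition state of the ethynyl member, 0.34 e, are about the same. On its oxygen in the reactant, the charge on O8 at the transition state of the amino member, -0.46 e, is more positive than that at the transition state of the ethynyl member, -0.51 e. At the carboxyl carbon, the charge on C7 at the transition state of the ethynyl member, 0.48 e, is more positive than that at the transition state of the amino member, 0.44 e. Which charge goes with the lower barrier in this pair?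

In this pair the lower barrier in electronic energy at B3LYP-D3/TZVP in the gas phase goes with the more negative charge on O3 at the transition state.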